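In `Br[C:2]#[N+:8][O-:5].C[CH:4]=[S:9]>>C[C@@H:4]1[O:5][N:8]=[C:2](Br)[S:9]1`, C2-S9 and O5-C4 have to be made.

As drawn, from left to right, this step is a 1,3-dipolar cycloaddition of a nitrile oxide to a thiocarbonyl group.

Which molecules stand on the left? The nitrile oxide `Br[C:2]#[N+:8][O-:5]` has bromine on C2, a formal positive charge on N8 and a formal negative charge on O5. Its partner, `C[CH:4]=[S:9]`, is thioacetaldehyde, and C4 of its thiocarbonyl group bears a methyl group and one hydrogen.

Which bonds are lost? No connection between two atoms is cut outright. C2-N8 is a triple bond in the nitrile oxide and a double bond in the product, and S9-C4 drops to a single bond.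

What stands on the right? The one product, `C[C@@H:4]1[O:5][N:8]=[C:2](Br)[S:9]1`, is a neutral five-membered ring, running C4, O5, N8, C2, S9 and back to C4. C4 is a stereocentre, drawn with one configuration.

The geometries come from B3LYP-D3(BJ)/def2-SVP and stay the same at both levels; each reaction energy is taken between the separate, relaxed molecules of the two sides; all energies are electronic energies in the gas phase.

From M06-2X/def2-TZVP to ωB97M-V/def2-TZVP this step's reaction energy goes from -52.3 kcal/mol to -55.2 kcal/mol; that is a shift of -2.9 kcal/mol.

Within the class, over 71 counted steps, the shift has a median of -3.2 kcal/mol, eight of ten from -4.5 kcal/mol to -2.2 kcal/mol; this step, one of those counted, lies inside that span.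

With a further step of this class in hand, its reaction energy at M06-2X/def2-TZVP less 3.2 kcal/mol stands for the one at ωB97M-V/def2-TZVP, with a margin of 1.3 kcal/mol (how far that span reaches from its median); that margin is on the change of level alone.

Worked on this step, -52.3 kcal/mol less 3.2 kcal/mol makes -55.5 kcal/mol; the calculation at ωB97M-V/def2-TZVP has -55.2 kcal/mol, a gap of 0.3 kcal/mol, inside the margin.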